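How far can a class's median stand in for one of its members? I take one case and go through it slowly.

I start from the drawings. The reactant is `CC1N[C:3](C)([CH3:8])[NH:1][C:7]1=O`. It is a five-membered ring. C3 lies between two nitrogen atoms and bears two methyl groups, and C8 is one of them. N1 joins C3 to the carbonyl carbon C7. The product is `[H]/[N:1]=[C:3](\C)NC(C)[C:7](=O)[CH3:8]`, an open chain. What has to happen? C8-C7 forms. C3-C8 breaks. N1-C7 breaks, and that opens the ring. C3-N1 rises to a double bond. The methyl carbon C8 leaves C3 and ends on C7, which becomes a ketone carbon. C3, N1, C7 and C8 are the four reacting atoms, and they form a ring of four atoms at the transition state.

Now I need relatives of this case. By what do they count as relatives, and how many are there?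

The class is defined by the bonds that form, break and change their bond order (C8-C7 forms, C3-C8 and N1-C7 break, and C3-N1 changes its bond order), by one reactant molecule and by the RGD1 data set, computed anew at B3LYP-D3(BJ)/def2-SVP; nothing else is shared by rule. The numbers of the class are counted over 31 of the reactions of this class from the RGD1 data set that we have computed anew, each with a path of our own that joins its two ends.

Lengths come before energies. What do the saddle points of the relatives look like? For the bond that lets C8 go, I find a median C3-C8 length of 2.07 Å at the transition states of the class and a 10th-percentile C3-C8 length of 1.76 Å. For the ring-opening bond there is a 10th-percentile N1-C7 length of 1.50 Å.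

What does that give for my own case, bond by bond? I take the new bond: the class card's estimate of 1.95 Å for C8-C7 at the transition state, made without this reaction, came out 0.30 Å too short. Next the bond from C3 to the methyl carbon: the class card's estimate of 2.07 Å for C3-C8 at the transition state, made without this reaction, came out 0.35 Å too short. Then the bond at the nitrogen: the class card's estimate of 1.60 Å for N1-C7 at the transition state, made without this reaction, came out 0.08 Å too long.

I set the optimised saddle point beside these. It has lengths of 2.25 Å for C8-C7 and 2.42 Å for C3-C8 and 1.52 Å for N1-C7 at the transition state. C8 hangs between its two carbon partners. To which is it closer? C8-C7 at the transition state, 2.25 Å, is shorter than C3-C8, 2.42 Å.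

Lengths are one measure of progress. Bond orders are another, and I fix what they mean: bond orders are Wiberg bond orders in the IAO basis, at B3LYP-D3(BJ)/def2-SVP. Which of the three bonds has come furthest? By that measure, at the transition state, C3-C8 is further along than C8-C7, and at the transition state, C3-C8 is further along than N1-C7. And the remaining pair? C8-C7 and N1-C7 are about equally far along at the transition state. Where on the path does the saddle point lie? The transition state is central.

Now the energies. I fix the convention once: the level is ωB97M-V/def2-TZVP//B3LYP-D3(BJ)/def2-SVP in the gas phase and the energies are given in electronic energy, unless something else is named; a barrier is counted from the minimum at the reactant end of the path.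

What is the anchor? The relatives give a median barrier of the class of 84.1 kcal/mol in electronic energy above the minimum at the reactant end of the path. How wide is the upper side of the spread? There is a 90th-percentile barrier of the class of 101.0 kcal/mol. The energy change from end to end has its own anchor, a median reaction energy of the class of 18.3 kcal/mol in electronic energy.

The median counts my case among its own numbers. A test needs my case taken out. Done that way, the class card's estimate of 84.9 kcal/mol for the barrier in electronic energy above the minimum at the reactant end of the path at ωB97M-V/def2-TZVP//B3LYP-D3(BJ)/def2-SVP in the gas phase, made without this reaction, came out 0.8 kcal/mol too high. How good is this procedure over the whole set? The count yields a mean absolute error of 12.4 kcal/mol for the card's own estimate of the barrier in electronic energy (the median of the other members), each member left out in turn.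

Last, the case itself. For the ring opening with its methyl shift, the calculation finds a barrier of 84.1 kcal/mol in electronic energy above the minimum at the reactant end of the path at ωB97M-V/def2-TZVP//B3LYP-D3(BJ)/def2-SVP in the gas phase. From ring to open chain it comes to a reaction energy of 15.8 kcal/mol in electronic energy between the minima at the two ends of the path at ωB97M-V/def2-TZVP//B3LYP-D3(BJ)/def2-SVP in the gas phase.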